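The forecaster thought at once of a triangle. In `[H]/N=C(\C)[N:4](N)[CH:3](C)[NH2:1]` the hydrogen H3 and the amino nitrogen N1 sit on the same carbon, C3, and both have to go. C3-H3 breaks, C3-N1 breaks, and N1-H3 forms, giving ammonia `[NH3:1]` and the charge-separated fragment `[H]/N=C(C)/[N+:4](N)=[C-:3]/C`. The reacting atoms C3, N1 and H3 make a ring of three atoms.

What would such a step cost? The forecaster reasoned that two bonds at one saturated carbon would have to give way in a single step. It reasoned that the hydrogen would have to pass through an awkward bridging position while the lone pair of N1 would have to turn to receive it. The forecaster argued that unprotonated ammonia should be a poor leaving group, and that no surrounding medium would help. In the forecaster's view the lone pair of N4 would feed the emptied carbon and make the product reachable, and it thought that the other groups on N4 would compete for that pair, which is right for the imidoyl group but mistaken for the amino group, itself a lone-pair donor. The barrier was therefore expected to be very high.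

Where on the path would the saddle point lie? The forecaster judged that the products should lie well above the reactant, so that the transition state should look like them. C3-N1 was expected to be stretched long, and N1-H3 was expected to stand close to its final length.

Now the geometry from the calculation. C3-N1 begins as an ordinary single bond, with C3-N1 measuring 1.46 Å at the reactant end of the path, and the hydrogen begins with C3-H3 measuring 1.11 Å. The saddle point has N1-H3 at 1.44 Å and C3-H3 at 1.20 Å and C3-N1 at 2.25 Å at the transition state. In the released ammonia the calculation gives N1-H3 measuring 1.02 Å at the product end of the path. At the saddle point N1-H3 thus stands further from its final length than the forecaster expected.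

How far has each bond changed? A word on the measures: bond orders are Wiberg bond orders in the IAO basis and charges are IAO charges, at B3LYP-D3(BJ)/def2-SVP. The calculation gives C3-N1 with a bond order of 0.43 at the transition state, C3-H3 with a bond order of 0.64 and N1-H3 with a bond order of 0.29. The bond to N4 responds as well, with C3-N4 with a bond order of 1.35. In terms of progress, C3-N1 has covered 57% of the way to its product bond order, while C3-H3 has covered 31% of the way to its product bond order and N1-H3 has covered 29% of the way to its product bond order. Over the whole set, on average the three forming and breaking bonds stand at 39% of their change in bond order. As for the course of the path, along the path the bonds change in one stage.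

Where does the charge go? On the departing nitrogen the calculation finds N1 with a charge of -0.56 e at the reactant end of the path and then N1 with a charge of -0.75 e at the transition state. The carbon goes from C3 with a charge of 0.12 e at the reactant end of the path to C3 with a charge of -0.03 e at the transition state.

How high is the climb? For the energies, the level is ωB97M-V/def2-TZVP//B3LYP-D3(BJ)/def2-SVP in the gas phase and the energies are given in electronic energy, unless something else is named; a barrier is counted from the minimum at the reactant end of the path. The calculation gives a barrier of 73.8 kcal/mol in electronic energy above the minimum at the reactant end of the path at ωB97M-V/def2-TZVP//B3LYP-D3(BJ)/def2-SVP in the gas phase. The products come out at a reaction energy of 41.7 kcal/mol in electronic energy between the minima at the two ends of the path at ωB97M-V/def2-TZVP//B3LYP-D3(BJ)/def2-SVP in the gas phase. Across the methods, the same saddle point gives a barrier in electronic energy above the minimum at the reactant end of the path in the gas phase of 68.9 kcal/mol at B3LYP-D3(BJ)/def2-SVP, 75.5 kcal/mol at M06-2X/def2-TZVP and 73.8 kcal/mol at ωB97M-V/def2-TZVP.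

The verdicts come item by item. On the barrier, the blind forecast of 62.0 kcal/mol for the barrier in electronic energy above the minimum at the reactant end of the path at ωB97M-V/def2-TZVP//B3LYP-D3(BJ)/def2-SVP in the gas phase came out 11.8 kcal/mol too low. On the place of the saddle point along the path, the blind forecast that the transition state would be late does not hold: the transition state is early. On the new bond to hydrogen, the blind forecast of 1.30 Å for N1-H3 at the transition state came out 0.14 Å too short, which counts as a hit. On the bond to the leaving nitrogen, the forecast of 2.00 Å for C3-N1 came out 0.25 Å too short.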